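In `COC(=O)[N:2]=[N+:8]=[N-:1].COC[CH:7]=[CH2:5]>>COC[C@@H:7]1[N:1]=[N:8][N:2](C(=O)OC)[CH2:5]1`, the nitrogen N2 of the azide carries the methyl ester group, joined through its carbonyl carbon. N8 is the middle nitrogen of the chain and bears the formal positive charge. N1 is the terminal nitrogen, bears the formal negative charge and has no substituent of its own. On the alkene, C7 is the inner carbon: it carries one hydrogen and the methoxymethyl group, whose ether oxygen stands one carbon away from C7. C5 is the methylene end, with two hydrogens and no other group.

The step drawn here, read from left to right, is a 1,3-dipolar cycloaddition of an azide to an alkene.

Two bonds form. N2-C5 forms between the ester-bearing nitrogen and the methylene end, and N1-C7 forms between the terminal nitrogen and the inner carbon. C5-C7, the double bond of the alkene, drops to a single bond. N2-N8 drops to a single bond as well. The drawn product holds a ring of five atoms. In it the ester group stays on N2, the methoxymethyl group stays on C7, and N1 and N8 are joined by a double bond. C5 stands between N2 and C7 in the ring, and C7 stands between C5 and N1. The ester group and the ether oxygen of the side chain take part in none of the drawn bond changes.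

The story now moves from the drawing to the calculation. Along the path, unless something else is named, an energy here is an electronic energy at B3LYP-D3(BJ)/def2-SVP in the gas phase, and a barrier is counted from the complex of the two partners. The bond orders are of Wiberg's kind, in the IAO basis. The path has a single stage.

Where does the saddle point of this climb lie? The transition state comes at 46% of the stretch of the path in which the bonds change. The atoms to look at there are N2 and C5, then N1 and C7: 46% into the stretch of the path in which the bonds change, the electronic energy at B3LYP-D3(BJ)/def2-SVP in the gas phase stands at 18.6 kcal/mol above the complex of the two partners; N2-C5 is 2.16 Å long (bond order 0.31), N1-C7 is 2.15 Å long (0.35).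

How high is the barrier to that saddle point? The calculation gives a barrier in electronic energy above the complex of the two partners at B3LYP-D3(BJ)/def2-SVP in the gas phase that comes to 18.6 kcal/mol. Right beside it stands a barrier in electronic energy above the complex of the two partners at ωB97M-V/def2-TZVP//B3LYP-D3(BJ)/def2-SVP in the gas phase that comes to 24.2 kcal/mol.

How far have the forming bonds come in bond order at the transition state? The two forming bonds have made 34% of their change in bond order at the transition state, on average: by that measure (under 40% early, over 60% late) it is early; where it lies on the way, in per cent of the stretch, is another measure.

Then the eye goes back to N2-C5 and N1-C7: 97% into the stretch of the path in which the bonds change, the electronic energy at B3LYP-D3(BJ)/def2-SVP in the gas phase stands at 10.8 kcal/mol below the complex of the two partners; N2-C5 is 1.61 Å long (bond order 0.89), N1-C7 is 1.57 Å long (0.92). The point at 97% of that stretch is not the path's end: its energy stands 12.3 kcal/mol above the minimum at the product end of the path. The whole step has a -23.1 kcal/mol reaction energy in electronic energy between the minima at the two ends of the path at B3LYP-D3(BJ)/def2-SVP in the gas phase.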